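Two bonds have to be made in `CC[C:7]#[N+:4][CH2-:1].C[C:6](C)=[CH:5]C(F)F>>CC[C:7]1=[N:4][CH2:1][C:6](C)(C)[C@H:5]1C(F)F`: C7-C5 and C1-C6. No bond breaks outright. C5-C6 drops to a single bond. Take nothing on trust and read the atoms one at a time. C7 carries the ethyl group and is joined to N4 by a triple bond as drawn. N4 bears the formal positive charge and links C7 to C1. C1 is a methylene end with the formal negative charge. On the other partner, C5 holds one hydrogen and the difluoromethyl group, and C6 holds two methyl groups; a double bond joins these two carbons. Each end of the chain C7, N4, C1 therefore has its own carbon of that double bond to reach: C7 goes to C5, and C1 goes to C6. Check the count too: C7, C1, C5 and C6 each gain one new bond to carbon, and N4 gains none. The product as drawn holds a five-membered ring. Inside it, N4 is doubly bonded to C7 and singly bonded to C1, the ethyl group stays on C7, C5 keeps the difluoromethyl group and C6 keeps the two methyl groups.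

The step drawn here, read from left to right, is a 1,3-dipolar cycloaddition of a nitrile ylide to an alkene.

The drawing says which atoms must meet; it gives no height, no distance and no place on the path. A name is no evidence either, and every claim here has to be tested against the calculation. Two conventions need fixing for that. For the energies, what follows is electronic energy at B3LYP-D3(BJ)/def2-SVP in the gas phase, with each barrier counted from the complex of the two partners, wherever nothing else is named. For the bonds, the bond orders are of Wiberg's kind, in the IAO basis and the charges are IAO charges.

How far is C7 from C5, and C1 from C6, near the start of the stretch, and where does the energy stand at that point? 2% of the way along the stretch of the path in which the bonds change, the electronic energy at B3LYP-D3(BJ)/def2-SVP in the gas phase lies 5.7 kcal/mol above the complex of the two partners; C7-C5 measures 2.72 Å (bond order 0.06), C1-C6 measures 3.01 Å (0.05).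

Where does the transition state lie? 36% of the stretch of the path in which the bonds change lies before the transition state. And how much have the bond changes achieved at that saddle point? Judged by how far the bond changes have come at the transition state, 22% on average (under 40% early, over 60% late), the transition state is early; the per cent of the stretch says where it lies on the way, which is another measure.

How high does that transition state stand? The climb comes out as a 9.1 kcal/mol barrier at B3LYP-D3(BJ)/def2-SVP in the gas phase, in electronic energy, above the complex of the two partners, beside a 10.6 kcal/mol barrier at ωB97M-V/def2-TZVP//B3LYP-D3(BJ)/def2-SVP in the gas phase, in electronic energy, above the complex of the two partners. The path has a single stage.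

Back to C7 and C5, and to C1 and C6: what do they measure near the close of the stretch? 97% of the way along the stretch of the path in which the bonds change, the electronic energy at B3LYP-D3(BJ)/def2-SVP in the gas phase lies 45.3 kcal/mol below the complex of the two partners; C7-C5 measures 1.76 Å (bond order 0.88), C1-C6 measures 1.65 Å (0.92). The path goes on beyond the point at 97% of that stretch: the energy there is still 18.5 kcal/mol above the minimum at the product end of the path. The calculation gives a -63.8 kcal/mol reaction energy at B3LYP-D3(BJ)/def2-SVP in the gas phase, in electronic energy, between the minima at the two ends of the path. With the geometries unchanged, a better level, ωB97M-V/def2-TZVP, gives this step a reaction energy of -72.5 kcal/mol.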